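`[N-:9]=[N+:5]=[O:4].C[C:8]#[C:6]C1CCCC1`

Bonds O4-C6 and N9-C8 have to be made in `[N-:9]=[N+:5]=[O:4].C[C:8]#[C:6]C1CCCC1>>C[c:8]1[n:9][n:5][o:4][c:6]1C1CCCC1`: how high is the barrier of this step, where does it stand among the steps of its class, and what is to be allowed for on a next one?

As drawn, from left to right, this step is a 1,3-dipolar cycloaddition of nitrous oxide to an alkyne.

Nitrous oxide, `[N-:9]=[N+:5]=[O:4]`, is a chain of three atoms, with N5 in the middle, a formal positive charge on N5 and a formal negative charge on N9. The alkyne `C[C:8]#[C:6]C1CCCC1` has the triple bond C6-C8. O4-C6 forms at the carbon that bears the cyclopentyl group, a saturated five-membered carbon ring, and N9-C8 forms at the carbon that bears the methyl group. O4-N5, drawn double in nitrous oxide, drops to a single bond, and C6-C8 drops from a triple to a double bond. The product `C[c:8]1[n:9][n:5][o:4][c:6]1C1CCCC1` is new by its five-membered ring of O4, N5, N9, C8 and C6, in which C6-C8 is a ring bond and no atom carries a formal charge. O4 now bears N5 and C6, and N9 bears N5 and C8.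

Electronic energies in the gas phase, barriers from the separated molecules; both levels on geometries from B3LYP-D3(BJ)/def2-SVP. The barrier of this step: 22.7 kcal/mol at B3LYP-D3(BJ)/def2-SVP; 28.3 kcal/mol at ωB97M-V/def2-TZVP; the move, +5.6 kcal/mol. The median move among 119 steps of its class computed alike is +5.5 kcal/mol; between +5.1 kcal/mol and +5.8 kcal/mol fall eight of ten moves: this step lies inside that span. For a next step computed alike expect the barrier at ωB97M-V/def2-TZVP within 0.4 kcal/mol of its barrier at B3LYP-D3(BJ)/def2-SVP plus the class's median: for eight of ten or more of the counted steps the allowance was enough. With nothing added this step's barriers at B3LYP-D3(BJ)/def2-SVP and at ωB97M-V/def2-TZVP lie 5.6 kcal/mol apart; once the median is added the distance is 0.1 kcal/mol (the sum: 28.2 kcal/mol): within the allowance. This step is one of the 119 steps counted.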